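Let us put on the board what both reactions share. The skeleton is a four-membered lactone ring with a double bond leaving it at the carbon that carries the ring oxygen, and we draw it for the isopropoxy case: `C/C(OC(C)C)=[C:7]1\[CH2:1][C:5](=O)[O:9]1>>CC(OC(C)C)=[C:7]=[CH2:1].O=[C:5]=[O:9]`. Walk round the ring: C7 is bonded to O9 and to C1, C1 to C5, C5 to O9, and C5 keeps its carbonyl oxygen. Two bonds break in both reactions: C1-C5 breaks, and O9-C7 breaks. C5 and O9 leave with the carbonyl oxygen as carbon dioxide, and C5-O9 rises to a double bond. In what stays behind, an allene, C1-C7 rises to a double bond. The methyl group on the outer alkene carbon is also common to both.

Now the one change. On that outer carbon, beside the methyl group, one member has an isopropoxy group; the other has a 4-pyridyl group, and we write it underneath: `C/C(=[C:7]1\[CH2:1][C:5](=O)[O:9]1)c1ccncc1`. The changed group sits next to a reacting atom: its carbon is joined to C7, and C7 is the atom that parts from O9.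

That gives us three things to ask. Does the barrier move when this group is swapped, and in which direction? Which of the two breaking bonds has come further at each transition state? What happens at C7 itself?

Let us settle the ground rules for the energies. Here the level is ωB97M-V/def2-TZVP//B3LYP-D3(BJ)/def2-SVP in the gas phase, energies are told in electronic energy and a barrier is measured from the reactant at its lowest located minimum, save where something else is named. In the calculation, going from the isopropoxy member to the 4-pyridyl member raises the barrier in electronic energy above the reactant at its lowest located minimum at ωB97M-V/def2-TZVP//B3LYP-D3(BJ)/def2-SVP in the gas phase by 1.9 kcal/mol, from 51.9 kcal/mol to 53.8 kcal/mol. Beside those two numbers we write a second pair: the barrier in electronic energy above the reactant at its lowest located minimum at B3LYP-D3(BJ)/def2-SVP in the gas phase for the isopropoxy member, 47.0 kcal/mol, is lower than that for the 4-pyridyl member, 49.7 kcal/mol.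

Now we take each transition state in turn, bond by bond. For the language of bonds and charges, bond orders are Wiberg bond orders in the IAO basis and charges are IAO charges, at B3LYP-D3(BJ)/def2-SVP. The group stands next to C7. The bond to start from is O9-C7, set against C1-C5. Which of these has come further in each member? O9-C7 is further along than C1-C5 at the transition state of the isopropoxy member, and at the transition state of the 4-pyridyl member, C1-C5 is less advanced than O9-C7. Where does each saddle point stand on the path? The transition state is late in both members.

Next we go round the ring, atom by atom and distance by distance. The two members are about the same in the C1-C5 distance, the O9-C7 distance, the charge on C1, the charge on C5 and the charge on O9, all at the transition state. Where does each step end, once carbon dioxide has gone? The reaction energy in electronic energy between the separate, relaxed molecules of the two sides at ωB97M-V/def2-TZVP//B3LYP-D3(BJ)/def2-SVP in the gas phase for the isopropoxy member, -0.3 kcal/mol, and that for the 4-pyridyl member, 0.1 kcal/mol, are about the same.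

That leaves one atom on our list, C7, the ring atom joined to the changed group's carbon. The charge on C7 at the transition state of the 4-pyridyl member, 0.22 e, is more positive than that at the transition state of the isopropoxy member, 0.10 e. How does the barrier go with the charge on C7 in this pair?

In this pair the lower barrier in electronic energy above the reactant at its lowest located minimum at ωB97M-V/def2-TZVP//B3LYP-D3(BJ)/def2-SVP in the gas phase goes with the less positive charge on C7 at the transition state.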